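`C[CH:1]=[N+:6]=[N-:7].C[C:3]#[C:5]C=O`

The ring in which the bonds change holds five atoms at the saddle point, C1, N6, N7, C3 and C5, in the step `C[CH:1]=[N+:6]=[N-:7].C[C:3]#[C:5]C=O>>C[C@@H:1]1[N:6]=[N:7][C:3](C)=[C:5]1C=O`. As drawn, from left to right, this step is a 1,3-dipolar cycloaddition of a diazo compound to an alkyne. In `C[CH:1]=[N+:6]=[N-:7]`, C1 bears a methyl group and a hydrogen and is bound to N6, which carries the positive formal charge, while N7 at the end of the chain carries the negative one. In `C[C:3]#[C:5]C=O`, C3 bears a methyl group and C5 an aldehyde group, and the two are joined by a triple bond. Two bonds form, C1-C5 and N7-C3. C1-N6 drops to a single bond. C5-C3, drawn triple in the reactant, is drawn double in `C[C:3]1=[C:5](C=O)[C@H:1](C)[N:6]=[N:7]1`, and N6-N7 is drawn double on both sides.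

The saddle point and the minima on both sides were optimised at B3LYP-D3(BJ)/def2-SVP in the gas phase, and every other level here is a single point on those structures. How high is the barrier at the level of the optimisation? What does each other level assign to the same saddle point, and how far does each number lie from the first?

Unless something else is named, barriers are counted from the separated molecules and given in electronic energy, in the gas phase, at B3LYP-D3(BJ)/def2-SVP. Computed directly on the optimised structures, the starting figure is a barrier of 5.5 kcal/mol above the separated molecules, in electronic energy at B3LYP-D3(BJ)/def2-SVP in the gas phase. The first single point assigns the saddle point a barrier of 12.3 kcal/mol above the separated molecules, in electronic energy at B3LYP/def2-SVP//B3LYP-D3(BJ)/def2-SVP in the gas phase. The second yields a barrier of 8.5 kcal/mol above the separated molecules, in electronic energy at M06-2X/6-311+G(d,p)//B3LYP-D3(BJ)/def2-SVP in the gas phase. With the basis set exchanged, the saddle point carries a barrier of 10.6 kcal/mol above the separated molecules, in electronic energy at M06-2X/def2-TZVP//B3LYP-D3(BJ)/def2-SVP in the gas phase. A different functional on that basis set then gives a barrier of 9.6 kcal/mol above the separated molecules, in electronic energy at ωB97M-V/def2-TZVP//B3LYP-D3(BJ)/def2-SVP in the gas phase.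

What do the same levels assign to the step as a whole? The optimised minima yield a reaction energy that comes to -59.7 kcal/mol between the separate, relaxed molecules of the two sides, in electronic energy at B3LYP-D3(BJ)/def2-SVP in the gas phase. The first single point on those minima returns a reaction energy that comes to -52.7 kcal/mol between the separate, relaxed molecules of the two sides, in electronic energy at B3LYP/def2-SVP//B3LYP-D3(BJ)/def2-SVP in the gas phase. Next in line is a reaction energy that comes to -60.3 kcal/mol between the separate, relaxed molecules of the two sides, in electronic energy at M06-2X/6-311+G(d,p)//B3LYP-D3(BJ)/def2-SVP in the gas phase. The exchanged basis set brings a reaction energy that comes to -57.5 kcal/mol between the separate, relaxed molecules of the two sides, in electronic energy at M06-2X/def2-TZVP//B3LYP-D3(BJ)/def2-SVP in the gas phase. The last single point supplies a reaction energy that comes to -62.4 kcal/mol between the separate, relaxed molecules of the two sides, in electronic energy at ωB97M-V/def2-TZVP//B3LYP-D3(BJ)/def2-SVP in the gas phase.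

How far does each barrier lie from that of the optimisation level? Set against B3LYP-D3(BJ)/def2-SVP, B3LYP/def2-SVP//B3LYP-D3(BJ)/def2-SVP raises the barrier, counted from the separated molecules, by 6.8 kcal/mol; both barriers are in electronic energy in the gas phase. For the second single point, set against B3LYP-D3(BJ)/def2-SVP, M06-2X/6-311+G(d,p)//B3LYP-D3(BJ)/def2-SVP raises the barrier, counted from the separated molecules, by 3.0 kcal/mol; both barriers are in electronic energy in the gas phase. For the third, set against B3LYP-D3(BJ)/def2-SVP, M06-2X/def2-TZVP//B3LYP-D3(BJ)/def2-SVP raises the barrier, counted from the separated molecules, by 5.1 kcal/mol; both barriers are in electronic energy in the gas phase. For the last, set against B3LYP-D3(BJ)/def2-SVP, ωB97M-V/def2-TZVP//B3LYP-D3(BJ)/def2-SVP raises the barrier, counted from the separated molecules, by 4.1 kcal/mol; both barriers are in electronic energy in the gas phase.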